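In `[N-:6]=[N+:8]=[O:9].COC(=O)[C:7](OC(C)=O)=[CH2:5]>>COC(=O)[C@@:7]1(OC(C)=O)[N:6]=[N:8][O:9][CH2:5]1`, the alkene carbon C7 carries two groups, a methyl ester bound through its carbonyl carbon and an acetoxy group bound through its single-bonded oxygen, and its double-bond partner C5 is a methylene with two hydrogens and no other substituent. The second molecule is nitrous oxide, a chain of three atoms with no substituents: N6 at one end with a formal negative charge, N8 in the centre with a formal positive charge, and O9 at the other end, joined to N8 by a double bond. Two bonds form between the molecules in the same step: O9-C5 joins the oxygen end of the chain to the methylene carbon, and N6-C7 joins the nitrogen end to the carbon with the two groups. C5-C7 drops to a single bond, and O9-N8 drops to a single bond. The product is a ring of five atoms with no formal charges, in which C7 now bears N6 and C5 now bears O9. We have computed 33 reactions of this reaction's class ourselves and counted them into a card (a summary in numbers, counted over reactions of one class); as drawn, each of them is a 1,3-dipolar cycloaddition of nitrous oxide to an alkene; they all pair nitrous oxide with N-allylmaleimide, or a monosubstituted or 1,1-disubstituted alkene; of each the card counts the path that bonds the substituted carbon of the alkene to the nitrogen end of the dipole. A barrier counts from the separated molecules; all energies are electronic, at ωB97M-V/def2-TZVP//B3LYP-D3(BJ)/def2-SVP in the gas phase. The card's median barrier is 28.8 kcal/mol, and eight of ten of its barriers lie between 27.2 kcal/mol and 31.8 kcal/mol. The card checks itself: one member is left out and estimated by the median of the rest, and so each in turn; the mean miss is 1.6 kcal/mol, and for 73% of the members the estimate comes within two kcal/mol. The estimate for this reaction is 28.8 kcal/mol: the median of the members beside it. Computed, this reaction's barrier comes to 31.2 kcal/mol. This reaction's barrier falls inside the span of eight of ten of the card's barriers. The estimate is 2.4 kcal/mol too low; this miss is larger than the card's mean error, 1.6 kcal/mol. At the saddle point, eight of ten of the card's reactions show O9-C5 at 1.97 Å to 2.07 Å; estimate 2.02 Å, calculation 1.94 Å; eight of ten of the card's reactions show N6-C7 at 2.02 Å to 2.07 Å; estimate 2.05 Å, calculation 2.09 Å.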